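`C[S@:9]([CH2:5][CH:4]=[CH2:8])=[N:2]C(=O)c1ccc([N+](=O)[O-])cc1`

On the left of the reaction, sulfur S9 bears a methyl group, an allyl chain attached through its methylene carbon C5, and a doubly bonded nitrogen N2, and N2 in turn bears a para-nitrobenzoyl group: `C[S@:9]([CH2:5][CH:4]=[CH2:8])=[N:2]C(=O)c1ccc([N+](=O)[O-])cc1>>C[S:9][N:2](C(=O)c1ccc([N+](=O)[O-])cc1)[CH2:8][CH:4]=[CH2:5]`. As drawn, from left to right, this step is a [2,3] rearrangement of an allyl sulfilimine to an N-allyl sulfenamide. The reactant's allyl chain consists of C5, the methine carbon C4 and the terminal methylene carbon C8, with the carbon-carbon double bond drawn between C4 and C8. C5 and C8 each carry two hydrogens, and C4 carries one. S9 has three neighbours and is drawn with a defined configuration. N2 has two neighbours, S9 and the carbonyl carbon of the benzoyl group. The product is a neutral sulfenamide whose nitrogen N2 has three neighbours: S9, the carbonyl carbon and C8. Its sulfur S9 has two neighbours, N2 and the methyl carbon, and is drawn with no configuration. The sulfur-nitrogen link, double on the left, is drawn single on the right. The product's allyl chain is attached to nitrogen through C8 and ends in the terminal methylene carbon C5. C8-N2 forms, joining the nitrogen to the alkene end of the chain. C5-S9 breaks, and sulfur keeps no bond to the chain. Within the chain, C4-C5 rises to a double bond and C8-C4 drops to a single bond. A reaction energy is the difference between the reactant and the product, each at its lowest located minimum; the energies are electronic, in the gas phase; both levels are run on one set of geometries, from B3LYP-D3(BJ)/def2-SVP. This step's reaction energy reads -15.7 kcal/mol at M06-2X/def2-TZVP and -15.3 kcal/mol at ωB97M-V/def2-TZVP, a shift of +0.4 kcal/mol. Within the class, over 70 counted steps, the shift has its median at +1.2 kcal/mol; +0.4 kcal/mol to +1.8 kcal/mol holds eight of ten; this step, one of those counted, lies at the lower end of that span. As to a further step of the class, the reaction energy at ωB97M-V/def2-TZVP is estimated as the one at M06-2X/def2-TZVP plus 1.2 kcal/mol, give or take 0.8 kcal/mol, as far as that span reaches from the median; the margin is on the shift between the two levels alone, not on how accurate either level is; a margin of more than half the median (0.8 kcal/mol on 1.2 kcal/mol) leaves the sign of the shift settled in eight cases of ten and its size open between +0.4 kcal/mol and +1.8 kcal/mol: what carries over is which way, not how far. Worked on this step, -15.7 kcal/mol plus 1.2 kcal/mol makes -14.5 kcal/mol; the value computed at ωB97M-V/def2-TZVP is -15.3 kcal/mol, 0.8 kcal/mol away, inside the margin; the rule aside, only 0.4 kcal/mol separates the value at M06-2X/def2-TZVP from the value at ωB97M-V/def2-TZVP: the estimate lies further off than that.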